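`CC(C)(C)[C+]([CH:8]=[CH2:9])[C:2](F)=[CH2:7]`

Let us look at what sits where on the board. The left-hand structure has a carbon with a formal positive charge, and three groups hang on that carbon. One is a tert-butyl group. The second is a vinyl arm: C8 is joined to the cationic carbon, and C9 is its methylene end. The third arm also has two carbons: C2 is joined to the cationic carbon and carries a fluorine, and C7 is the methylene end of that arm. The fluorine therefore stands next to C7, and the tert-butyl group stands next to both C2 and C8.

Written out with labels, the step is `CC(C)(C)[C+]([CH:8]=[CH2:9])[C:2](F)=[CH2:7]>>CC(C)(C)C1=[C:2](F)[CH2:7][CH2:9][CH+:8]1`.

On the right-hand side, C9-C7 forms, and it is the one new bond of the drawing. The right-hand structure holds a ring of five carbons. C9-C8 drops to a single bond, and C2-C7 drops to a single bond. A double bond now joins C2 to the carbon with the tert-butyl group, and the fluorine stays on C2. The formal positive charge now stands on C8, which carries one hydrogen. C7 and C9 are drawn as two neighbouring methylene groups of the ring.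

The step drawn here, read from left to right, is a 4 pi electrocyclic ring closure of a pentadienyl cation.

Now we walk along the path, and two conventions go on the board. For the energies, energies are given in electronic energy at B3LYP-D3(BJ)/def2-SVP in the gas phase, unless something else is named, and a barrier is counted from the minimum at the reactant end of the path. For the bonds, by bond order is meant the Wiberg bond order in the IAO basis.

Our eye stays on the two methylene ends, C7 and C9: 3% into the stretch of the path in which the bonds change, the electronic energy at B3LYP-D3(BJ)/def2-SVP in the gas phase stands at 2.2 kcal/mol above the minimum at the reactant end of the path; C9-C7 is 2.72 Å long (bond order 0.14).

Where does the transition state lie? The transition state lies at 36% of the stretch of the path in which the bonds change. Judged by how far the bond change has come at the transition state, 28% (under 40% early, over 60% late), the transition state is early; the per cent of the stretch says where it lies on the way, which is another measure.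

How high is the barrier? The calculation gives a barrier in electronic energy above the minimum at the reactant end of the path at B3LYP-D3(BJ)/def2-SVP in the gas phase that comes to 5.9 kcal/mol. Right beside it stands a barrier in electronic energy above the minimum at the reactant end of the path at ωB97M-V/def2-TZVP//B3LYP-D3(BJ)/def2-SVP in the gas phase that comes to 5.1 kcal/mol.

At which point of the stretch is the new bond between C9 and C7 half changed? C9-C7 is half changed at 54% of the stretch of the path in which the bonds change. Along the path the bonds change in one stage.

Now we look at C7 and C9 again: 75% into the stretch of the path in which the bonds change, the electronic energy at B3LYP-D3(BJ)/def2-SVP in the gas phase stands at 8.6 kcal/mol below the minimum at the reactant end of the path; C9-C7 is 1.85 Å long (bond order 0.79). At 75% of that stretch the path is not yet at its end: the energy there lies 21.5 kcal/mol above the minimum at the product end of the path. For the whole step the calculation gives a reaction energy in electronic energy between the minima at the two ends of the path at B3LYP-D3(BJ)/def2-SVP in the gas phase that comes to -30.1 kcal/mol.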